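Question: what does "the barrier" mean for the step `O=c1o[cH:6][cH:7][cH:4][c:1]1F.CC(C)(C)[C:5]#[CH:8]>>CC(C)(C)[C:5]1=[CH:8][C@@H:6]2OC(=O)[C@@:1]1(F)[CH:4]=[CH:7]2`, given that one saddle point can be quoted as several different numbers?

Two new bonds have to be made, C1-C5 and C6-C8, and no bond is drawn as breaking outright. The ring of `O=c1o[cH:6][cH:7][cH:4][c:1]1F` has six atoms: C1, which carries the fluorine, then C4, C7, C6, the ring oxygen and the carbonyl carbon. In `[CH:8]#[C:5]C(C)(C)C` the tert-butyl group stands on C5, and C8 carries a hydrogen. C5-C8 is drawn as a triple bond and ends as a double bond. In the ring, C4-C7 rises to a double bond, while C1-C4 and C7-C6 each drop to a single bond. C1 and C6 each take a new partner from the alkyne, and the carbonyl carbon and the ring oxygen remain as a bridge between them.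

As drawn, from left to right, this step is a Diels-Alder reaction of a 2-pyrone with an alkyne.

The questions concern the one saddle point on this path. How high does it stand over the separated molecules? How far does that height move from one kind of energy to the next? Which figure belongs to which standard state?

The height needs a convention. The level is ωB97M-V/def2-TZVP//B3LYP-D3(BJ)/def2-SVP in the gas phase and the energies are given in electronic energy, unless something else is named; a barrier is counted from the separated molecules. The calculation finds a 22.1 kcal/mol barrier in electronic energy above the separated molecules at ωB97M-V/def2-TZVP//B3LYP-D3(BJ)/def2-SVP in the gas phase.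

This bare electronic figure is the foot of the ladder. Zero-point energy is the first term to enter, and with it the step has a 23.0 kcal/mol barrier in electronic energy with zero-point energy above the separated molecules at ωB97M-V/def2-TZVP//B3LYP-D3(BJ)/def2-SVP in the gas phase. As for the size of that shift, going from electronic energy to electronic energy with zero-point energy at B3LYP-D3(BJ)/def2-SVP in the gas phase moves the barrier, counted from the separated molecules, by 0.9 kcal/mol, which counts as about the same. Enthalpy is the next rung, where the computed value is a 22.5 kcal/mol barrier in enthalpy above the separated molecules at ωB97M-V/def2-TZVP//B3LYP-D3(BJ)/def2-SVP in the gas phase. Free energy comes next, and the harmonic treatment of the vibrations yields a 36.1 kcal/mol barrier in free energy (harmonic, 1 atm) above the separated molecules at ωB97M-V/def2-TZVP//B3LYP-D3(BJ)/def2-SVP in the gas phase. For this rung, going from electronic energy to free energy (harmonic, 1 atm) at B3LYP-D3(BJ)/def2-SVP in the gas phase raises the barrier, counted from the separated molecules, by 14.0 kcal/mol.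

The treatment of the low modes is a further choice inside free energy. With the low modes after Grimme, the calculation arrives at a 36.4 kcal/mol barrier in free energy (low modes after Grimme, 1 atm) above the separated molecules at ωB97M-V/def2-TZVP//B3LYP-D3(BJ)/def2-SVP in the gas phase.

The standard state is the last choice on the ladder. For a free energy of dissolved molecules, the standard state is the reference concentration at which each molecule is counted, a molar concentration in place of a pressure. Kept harmonic, the free energy on that footing comes to a 34.2 kcal/mol barrier in free energy (harmonic, 1 M) above the separated molecules at ωB97M-V/def2-TZVP//B3LYP-D3(BJ)/def2-SVP in the gas phase. With the low modes after Grimme on the same footing, the step has a 34.6 kcal/mol barrier in free energy (low modes after Grimme, 1 M) above the separated molecules at ωB97M-V/def2-TZVP//B3LYP-D3(BJ)/def2-SVP in the gas phase. For this last rung, going from electronic energy to free energy (low modes after Grimme, 1 M) at B3LYP-D3(BJ)/def2-SVP in the gas phase raises the barrier, counted from the separated molecules, by 12.5 kcal/mol.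

Where does the step lead? It ends in `CC(C)(C)[C:5]1=[CH:8][C@H:6]2[CH:7]=[CH:4][C@:1]1(F)C(=O)O2`, with C1-C5 and C6-C8 in place as new bonds. The step has a reaction energy in electronic energy between the minima at the two ends of the path at B3LYP-D3(BJ)/def2-SVP in the gas phase that comes to -31.5 kcal/mol. The same minima have a reaction energy in electronic energy between the minima at the two ends of the path at ωB97M-V/def2-TZVP//B3LYP-D3(BJ)/def2-SVP in the gas phase that comes to -35.3 kcal/mol.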